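Student: In `CCC[NH:6][CH:3]=O>>CCC[N:6]=[C:3]=O.[H][H]`, what happens to H6-H3, C3-H3 and N6-H6, and what barrier does the step have?

Tutor: Sorted by what happens to the bonds, this step stands with steps that start from one molecule, from two public data sets, recomputed at one level, in which likewise a hydrogen-hydrogen bond forms, a carbon-hydrogen bond breaks, a hydrogen-nitrogen bond breaks and a carbon-nitrogen single bond becomes a double bond. In the steps of one class the same bonds change and the same ones share an atom; the members have at most 8 non-hydrogen atoms.

The bonds that have to be made and broken can be read from the labels. H6-H3 is the one new bond, and it forms between two hydrogens that start on different heavy atoms: H6 sits on N6 and H3 sits on C3. C3-H3 breaks and N6-H6 breaks. N6-C3, a single bond as drawn in the reactant, rises to a double bond.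

The reactant is a single molecule, a formamide. N6 is the amide nitrogen, and it carries a propyl chain, H6 and the carbonyl carbon C3. C3 carries N6, the carbonyl oxygen and H3. N6 and C3 are neighbours, so H6 and H3 stand on adjacent atoms. At the saddle point N6, H6, H3 and C3 form a ring of four atoms.

What is new in the product is the isocyanate group: N6 now bears the propyl chain and a double bond to C3, and C3 bears double bonds to N6 and to oxygen and no hydrogen. The second product is a hydrogen molecule made of H6 and H3.

In this class one molecule passes through the saddle point; its barriers here are measured from the minimum at the reactant end of the path, at B3LYP-D3(BJ)/def2-SVP, on that level's own geometries and harmonic frequencies, the gas ideal at 1 atm, 298.15 K. Zero-point energy, thermal enthalpy and entropy all change on the way up; the first two changes, and minus the temperature times the third, make the electronic barrier a free energy of activation. In electronic energy the barrier is 81.8 kcal/mol, in free energy 74.8 kcal/mol: this step's correction comes to -7.0 kcal/mol. A lone molecule gives up neither its translation nor much of its rotation on the way up, so the entropy term stays small: -0.3 kcal/mol. Among 50 steps of this class the correction runs from -8.6 kcal/mol to -6.2 kcal/mol in four cases of five, with -7.0 kcal/mol as its median; the step told here lies inside that range. On a further step of the class take 7.0 kcal/mol off the electronic barrier and keep a margin of 1.6 kcal/mol: that held in at least four of five counted steps. 81.8 kcal/mol less 7.0 kcal/mol leaves 74.8 kcal/mol; computed: 74.8 kcal/mol; the gap, 0.0 kcal/mol, lies inside the margin.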